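Bonds to make and break in `C[C:7]1=[C:1](C)[C@H:8](c2cccnc2)[C:5]1=O>>C[C:7](/[C:1](C)=[CH:8]\c1cccnc1)=[C:5]=O`: C5-C8 breaks, and no pair of atoms gets a bond it lacked on the left.

The step drawn here, read from left to right, is an electrocyclic ring opening of a cyclobutenone to a vinylketene.

On the left, the cyclobutenone is a four-membered carbon ring running C7, C1, C8, C5, with the ring double bond at C7-C1 and the carbonyl at C5. A methyl group sits on C7 and another on C1. C8 carries one hydrogen and a pyridine ring, attached through a ring carbon that has one further carbon between it and the ring nitrogen. C8 is also the one stereocentre drawn.

On the right, the vinylketene is an open chain. C5-C7 rises to a double bond, and C5 now has two neighbours, C7 and its oxygen, with a double bond to each. C7-C1 drops to a single bond. C1-C8 rises to a double bond, which makes C8 an alkene carbon with no stereocentre left.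

A reaction energy is the difference between the minima at the two ends of the path; the comparison is of electronic energies in the gas phase; the two levels differ in how the energy is computed, not in the structures: the geometries are those of B3LYP-D3(BJ)/def2-SVP. From B3LYP-D3(BJ)/def2-SVP to B3LYP-D3(BJ)/def2-TZVP this step's reaction energy goes from 4.3 kcal/mol to 2.2 kcal/mol, a shift of -2.1 kcal/mol. Over 127 counted steps of this class, the median shift is -1.7 kcal/mol and eight of ten fall between -2.2 kcal/mol and -1.0 kcal/mol; this step is among those counted and lies inside that span. With a further step of this class in hand, its reaction energy at B3LYP-D3(BJ)/def2-SVP less 1.7 kcal/mol stands for the one at B3LYP-D3(BJ)/def2-TZVP; 0.7 kcal/mol is the margin, as far as that span reaches from the median; the margin is on the shift between the two levels alone, not on how accurate either level is. For this step the rule yields 4.3 kcal/mol less 1.7 kcal/mol, that is 2.6 kcal/mol, where B3LYP-D3(BJ)/def2-TZVP gives 2.2 kcal/mol; the two values lie 0.4 kcal/mol apart, inside the margin.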